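`C[C@:9]12[CH:11]=[CH:6][C@H:2]([O:10][C:1]1=O)[CH:5]=[C:7]2CO`

What does replacing the hydroxymethyl group on C7 by a methoxy group do to the barrier and the transition state of this fragmentation?

The bonds to break are C9-C1 and C2-O10, in `C[C@:9]12[CH:11]=[CH:6][C@H:2]([O:10][C:1]1=O)[CH:5]=[C:7]2CO>>C[c:9]1[cH:11][cH:6][cH:2][cH:5][c:7]1CO.O=[C:1]=[O:10]` and in the same way in `CO[C:7]1=[CH:5][C@@H:2]2[CH:6]=[CH:11][C@@:9]1(C)[C:1](=O)[O:10]2>>CO[c:7]1[c:9](C)[cH:11][cH:6][cH:2][cH:5]1.O=[C:1]=[O:10]`; no bond is drawn as forming. Each reactant holds a six-membered carbon ring with two carbon-carbon double bonds. C1, the carbonyl carbon, and O10 link C9 and C2 as a bridge, and C9 also bears a methyl group. C1 and O10 leave as carbon dioxide, and O10-C1 rises to a double bond. What stays behind is a benzene ring with the methyl group on C9 and the varied group on C7.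

The change sits on C7. In the hydroxymethyl member a carbon is attached to C7, in the methoxy member an oxygen. C7 itself loses no bond, yet it is bonded directly to C9, an atom that loses one. C2, another carbon that loses a bond, is reached from C7 through C5. Three questions are open. Does the group on C7 alter the barrier? Does C9-C1, the breaking bond next to the change, differ between the members, and does C2-O10, the one further off? Where does the step end?

Barriers are counted from the reactant at its lowest located minimum; unless something else is named they are given in electronic energy, in the gas phase, at ωB97M-V/def2-TZVP//B3LYP-D3(BJ)/def2-SVP. In the calculation, going from the hydroxymethyl member to the methoxy member lowers the barrier in electronic energy above the reactant at its lowest located minimum at ωB97M-V/def2-TZVP//B3LYP-D3(BJ)/def2-SVP in the gas phase by 1.5 kcal/mol, from 18.7 kcal/mol to 17.2 kcal/mol.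

Now to the two transition states. The charges are IAO charges and the bond orders are of Wiberg's kind, in the IAO basis, at B3LYP-D3(BJ)/def2-SVP. How long are C9-C1 and C2-O10 at each saddle point, and what charges sit on the four atoms that lose a bond? The two members are about the same in the C9-C1 distance, the C2-O10 distance, the charge on C9, the charge on C2, the charge on O10 and the charge on C1, all at the transition state.

Within each member, which of the two breaking bonds has come further? C2-O10 is further along than C9-C1 at the transition state of the hydroxymethyl member, and at the transition state of the methoxy member, C2-O10 is further along than C9-C1. As for the position on the path, the transition state is early in both members.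

As for where the step ends, the reaction energy in electronic energy between the separate, relaxed molecules of the two sides at ωB97M-V/def2-TZVP//B3LYP-D3(BJ)/def2-SVP in the gas phase for the hydroxymethyl member, -42.6 kcal/mol, and that for the methoxy member, -41.8 kcal/mol, are about the same.

One comparison remains, that of the two barriers with the method used for the geometries. Here the barrier in electronic energy above the reactant at its lowest located minimum at B3LYP-D3(BJ)/def2-SVP in the gas phase for the hydroxymethyl member, 14.0 kcal/mol, is higher than that for the methoxy member, 12.4 kcal/mol.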